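The bonds to be made and broken are those of the reaction as drawn, `COC(=O)[c:3]1[n:9][n:1][cH:6][n:2][n:10]1.OC[C:5]#[CH:11]>>COC(=O)[C@@:3]12[N:9]=[N:1][C@@H:6]([N:2]=[N:10]1)[CH:11]=[C:5]2CO`: C3-C5 and C6-C11 form, and no pair of bonded atoms comes apart. As drawn, from left to right, this step is a Diels-Alder reaction of an azine with an alkyne. The left side holds two molecules. One is `COC(=O)[c:3]1[n:9][n:1][cH:6][n:2][n:10]1`, a six-membered ring of four nitrogens and two carbons, in which C3 carries the methyl ester group and C6 carries a hydrogen. The other is `[CH:11]#[C:5]CO`, a terminal alkyne whose C5 bears the hydroxymethyl group and whose C11 bears a hydrogen. The right side holds one molecule, `COC(=O)[C@:3]12[N:9]=[N:1][C@H:6]([CH:11]=[C:5]1CO)[N:2]=[N:10]2`, a bicycle with C3 and C6 as its bridgeheads and three bridges of two atoms each, made up of N9 and N1, of N10 and N2, and of C5 and C11. The new C3-C5 bond joins the ester-bearing carbon to the hydroxymethyl-bearing carbon, and the new C6-C11 bond joins the two carbons that carry hydrogen. C3-N9, C3-N10, N1-C6 and N2-C6 each drop to a single bond. N9-N1 and N10-N2 each rise to a double bond, and C5-C11 drops from a triple to a double bond. The level is B3LYP-D3(BJ)/def2-SVP in the gas phase, for geometries and harmonic frequencies too; each reaction energy is the difference between the separate, relaxed molecules of the two sides: what the product side has, less what the reactant side has; throughout this class two molecules become one; each species counts as an ideal gas at 1 atm, 298.15 K; what is called the entropy term is minus the temperature times the change of entropy: plus where entropy is lost, minus where it is gained. In electronic energy the reaction energy is -48.9 kcal/mol, in free energy -30.0 kcal/mol: this step's correction comes to +18.9 kcal/mol. One molecule is left where two moved and turned freely, their lost motion now vibration: the entropy term alone comes to +16.5 kcal/mol; what is left of the correction, +2.4 kcal/mol, is zero-point energy and thermal enthalpy. Class aside, over 30,148 computed steps in which two molecules become one, none larger than 28 non-hydrogen atoms, the median correction is +18.1 kcal/mol, four in five from +16.0 kcal/mol to +19.8 kcal/mol; for a similar step of a class not counted here the rule by the count of molecules says: add 18.1 kcal/mol to its electronic reaction energy; margin 2.1 kcal/mol. That count is mostly of cycloadditions, though, and a whole class of any kind can lie outside its margin, often at about 15 kcal/mol. The 182 steps counted for this class have their median correction at +17.7 kcal/mol, and four in five of the corrections lie between +15.7 kcal/mol and +19.3 kcal/mol; this step lies inside that range. On a further step of the class the estimate of the reaction energy in free energy is its electronic reaction energy plus 17.7 kcal/mol, with a margin of 2.0 kcal/mol, the greatest distance from the median inside that range; at least four in five of the counted steps lie within it; the margins told here describe the correction's spread, not the reaction energy's accuracy. For this step the estimate by the count of molecules is -30.8 kcal/mol, the computed value -30.0 kcal/mol: 0.8 kcal/mol away, inside the count's margin of 2.1 kcal/mol. By the class's median, -48.9 kcal/mol plus 17.7 kcal/mol, the estimate for this step is -31.2 kcal/mol: a gap of 1.2 kcal/mol to the computed -30.0 kcal/mol, inside the class's margin of 2.0 kcal/mol; here the rule by the count of molecules comes nearer.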